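Here is today's case; put it on the board: `COC(=O)[C:4]([C:7](C[Si](C)(C)C)=[CH2:8])=[N+:3]=[N-:5]>>COC(=O)[C:4]1=[C:7](C[Si](C)(C)C)[CH2:8][N:5]=[N:3]1`. What sits at the reacting atoms? At C4 you find the ester group, a methyl ester joined through its carbonyl carbon, and beside it the diazo unit, with N3 bonded to C4 and N5 at the open end. Next door, C7 carries a methylene that bears a trimethylsilyl group, and C7 is also joined by a double bond to C8. And C8 itself? It is a bare methylene end, with two hydrogens and no further group. As drawn, from left to right, this step is a 1,5-electrocyclisation of a vinyldiazo compound to a 3H-pyrazole.

Now let us read the change atom by atom. Which atoms meet? The two ends of the chain do: N5, the terminal nitrogen, and C8, the methylene end. Trace that chain from one end to the other and you pass C8, C7, C4, N3 and N5. C8-N5 forms, and it is the one new bond of the step. The product holds a ring of five atoms, all of them taken from that chain.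

What becomes of the double bond at C8? C8-C7 drops to a single bond, C7-C4 rises to a double bond, and C4-N3 drops to a single bond. And what breaks? Nothing does, as drawn: every atom of the chain stays joined to its neighbours, and the ends gain a link.

Now look at the nitrogens. N3 and N5 are drawn with a double bond between them on both sides of the arrow. The formal charges are another matter: the reactant has a plus on N3 and a minus on N5, and the product has neither.

What about the groups? They stay where they were. The ester group remains on C4, and the methylene with its trimethylsilyl group remains on C7. C8 keeps its two hydrogens and now stands in the ring between C7 and N5. Read round the product and you pass C4, C7, C8, N5 and N3, then come back to C4, with both groups on neighbouring ring carbons.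

A bond's progress is the share made of its change in Wiberg bond order from end to end of the path; the energies, electronic, in the gas phase, at B3LYP-D3(BJ)/def2-SVP, count from the minimum at the reactant end of the path. The barrier comes to 23.3 kcal/mol, the reaction energy to -6.9 kcal/mol. The saddle point has C8-N5 at 2.18 Å (bond order 0.44). At the saddle point the forming bond has come 40% of its way; its class, 58 steps computed alike, has a median of 41%, with eight of ten from 38% to 43%: this step lies inside that span. These steps split at their median reaction energy, -2.4 kcal/mol: the half with the lower reaction energies has its saddle points at a median of 40%, the other half at 42%: in this class the bonds have come less far at the saddle points of the steps with the lower reaction energies; this step is of the half with the lower reaction energies. Beside two other classes computed alike, from the most downhill on, each with its median reaction energy and the median of how far the bonds have come at its saddle points: a 1,3-dipolar cycloaddition of an azomethine imine to an alkene, 120 steps: -37.5 kcal/mol, 31%; a [3,3]-sigmatropic rearrangement of an allylic cyanate or thiocyanate to an isocyanate or isothiocyanate, 162 steps: -29.8 kcal/mol, 38%; this step's class, 58 steps: -2.4 kcal/mol, 41%. Eight of ten or more of the steps of this step's class keep within 3 points of its median; allow for as much on a next step of the class; less far the lower that next step's reaction energy. At the more reliable ωB97M-V/def2-TZVP the median reaction energy for this step's class would be about -9 kcal/mol in place of -2.4 kcal/mol.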